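In `C[N:5]=[N+:2]=[N-:4].CCOC(=O)[CH:8]=[C:9](C)C>>CCOC(=O)[C@H:8]1[N:4]=[N:2][N:5](C)[C:9]1(C)C` the alkene carbon C9 carries two methyl groups, and C8 carries a hydrogen and the ethoxycarbonyl group. The second member starts from `C[C:9](C)=[CH:8]C1CCC1`, where a cyclobutyl ring stands on C8 in that position; the azide `C[N:5]=[N+:2]=[N-:4]` and the two methyl groups on C9 stay as they are. Two bonds form, N5-C9 and N4-C8, and they close a ring of five atoms that holds N5, N2, N4, C8 and C9. C9-C8 drops to a single bond, and N5-N2 drops to a single bond as well. The one change sits directly on an atom that gains a bond: C8 takes N4, and C9, its neighbour, takes N5.

The forecaster reasoned that a purely alkyl alkene would engage neither polar mode of the azide strongly. It reasoned that the ester group would lower the accepting orbital of the alkene and make it better able to take up electron density from the azide. The forecaster concluded that the ethoxycarbonyl member should have the lower barrier. It also guessed a figure for the gap.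

Energies are given in electronic energy at ωB97M-V/def2-TZVP//B3LYP-D3(BJ)/def2-SVP in the gas phase and a barrier is counted from the separated molecules, unless something else is named. The blind forecast that the ethoxycarbonyl member would have the lower barrier holds: the barrier in electronic energy above the separated molecules at ωB97M-V/def2-TZVP//B3LYP-D3(BJ)/def2-SVP in the gas phase for the ethoxycarbonyl member, 18.3 kcal/mol, is lower than that for the cyclobutyl member, 20.4 kcal/mol. As to the size of the gap, the blind forecast of 3.0 kcal/mol for the gap by which the ethoxycarbonyl member would lie below the other, both barriers taken in electronic energy above the separated molecules at ωB97M-V/def2-TZVP//B3LYP-D3(BJ)/def2-SVP in the gas phase, came out 0.9 kcal/mol too large, which counts as a hit. With the cyclobutyl ring on C8 in place of the ester group, the barrier in electronic energy above the separated molecules at ωB97M-V/def2-TZVP//B3LYP-D3(BJ)/def2-SVP in the gas phase of the cyclobutyl member lies 2.1 kcal/mol above that of the ethoxycarbonyl member.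

The transition state of each member comes next. The bond to ask about is the one that forms on the carbon bearing the varied group, N4-C8. N4-C8 at the transition state of the ethoxycarbonyl member, 2.20 Å, is longer than that bond at the transition state of the cyclobutyl member, 2.14 Å. The neighbouring carbon C9 carries the same two methyl groups in both members. At that carbon, N5-C9 at the transition state of the ethoxycarbonyl member, 2.08 Å, is shorter than that bond at the transition state of the cyclobutyl member, 2.21 Å. Each member's two distances can also be read against each other. In the optimised structures, N5-C9 at the transition state of the ethoxycarbonyl member, 2.08 Å, is shorter than N4-C8, 2.20 Å, and N4-C8 at the transition state of the cyclobutyl member, 2.14 Å, is shorter than N5-C9, 2.21 Å.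

To follow how far each bond has come, note that bond orders are Wiberg bond orders in the IAO basis, at B3LYP-D3(BJ)/def2-SVP. At the transition state of the ethoxycarbonyl member, N5-C9 and N4-C8 are about equally far along. Along the path, the transition state is early in both members. Across the pair, the two members are about the same in the mean share of their change in bond order that the two forming bonds have made and the synchronicity, all at the transition state. At the end of the step, with `CCOC(=O)[C@H]1N=NN(C)C1(C)C` and `CN1N=N[C@H](C2CCC2)C1(C)C` as products, the reaction energy in electronic energy between the separate, relaxed molecules of the two sides at ωB97M-V/def2-TZVP//B3LYP-D3(BJ)/def2-SVP in the gas phase for the ethoxycarbonyl member, -27.1 kcal/mol, is higher than that for the cyclobutyl member, -33.5 kcal/mol. For comparison, the barrier in electronic energy above the separated molecules at B3LYP-D3(BJ)/def2-SVP in the gas phase for the ethoxycarbonyl member, 12.9 kcal/mol, is lower than that for the cyclobutyl member, 14.1 kcal/mol.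

Which way does the N4-C8 distance at the transition state go with the barrier in this pair?

In this pair the lower barrier in electronic energy above the separated molecules at ωB97M-V/def2-TZVP//B3LYP-D3(BJ)/def2-SVP in the gas phase goes with the longer N4-C8 distance at the transition state.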